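`[OH:4][CH2:2][CH2:9][CH3:1]`

The question: when the group on C1 of this fragmentation is changed, how high is the barrier, and which other quantity changes along with it? The one position that varies is C1, and the groups tried there are hydrogen, formyl, cyano and carbamoyl, which give the reactants `[CH3:1][CH2:9][CH2:2][OH:4]`, `O=C[CH2:1][CH2:9][CH2:2][OH:4]`, `N#C[CH2:1][CH2:9][CH2:2][OH:4]` and `NC(=O)[CH2:1][CH2:9][CH2:2][OH:4]`. Every reactant contains the same run of atoms: C1 carries the varied group and H1, C9 is bonded to C1, C2 is bonded to C9 and to O4, and O4 carries H4. The hydrogen member serves as the drawn example: `[OH:4][CH2:2][CH2:9][CH3:1]>>[CH2:1]=[CH2:9].[O:4]=[CH2:2].[H][H]`. In its labels, three bonds break, C1-H1, C9-C2 and O4-H4, and one bond forms, H1-H4. C1-C9 rises to a double bond, and C2-O4 rises to a double bond as well. The two hydrogens H1 and H4 leave as one molecule, `[H][H]`, C2 and O4 leave as `[CH2:2]=[O:4]`, and C1 and C9 stay in the alkene that keeps the varied group. These alkenes are `[CH2:1]=[CH2:9]`, `[CH2:9]=[CH:1]C=O`, `[CH2:9]=[CH:1]C#N` and `[CH2:9]=[CH:1]C(N)=O`, in the order of the groups above. In every member the reacting atoms form a ring of six atoms at the transition state: C1, C9, C2, O4, H4 and H1. The cyano and formyl members carry the same atoms, and there the carbon-carbon bond that breaks is called C2-C9 and the new bond H4-H1.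

What differs from member to member sits on C1 alone, directly on a reacting atom, and everything from C9 through H4 is drawn the same in all four. C1 is the atom that gives up H1 and takes on the double bond to C9. The varied group is attached at that carbon, while O4 and H4 lie three and four bonds from C1 along the chain. As drawn, the members fall into two groups. The hydrogen member has no heavy atom of its own on C1, and its C1 is a methyl carbon. The other three each join C1 to a carbon that carries a multiple bond to a heteroatom: a carbon-oxygen double bond in the formyl group, a carbon-nitrogen triple bond in the cyano group, and a carbon-oxygen double bond with a nitrogen beside it in the carbamoyl group. In the products of these three, the new double bond between C1 and C9 stands directly beside the multiple bond of the group; in the product of the hydrogen member it stands alone. Three things are open. How high is the barrier for each group? Does the reaction energy change along with it? How far, and how evenly, have the bonds of the ring changed when the transition state is reached?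

For the energies that come next, the level is ωB97M-V/def2-TZVP//B3LYP-D3(BJ)/def2-SVP in the gas phase and the energies are given in electronic energy, unless something else is named; a barrier is counted from the minimum at the reactant end of the path. For the climb to the ring of six atoms, in rising order of the barrier in electronic energy above the minimum at the reactant end of the path at ωB97M-V/def2-TZVP//B3LYP-D3(BJ)/def2-SVP in the gas phase: the carbamoyl member, 90.7 kcal/mol; the formyl member, 92.1 kcal/mol, and the hydrogen member, 92.1 kcal/mol, about the same; the cyano member, 96.5 kcal/mol. Across these four groups the calculation finds a range of 5.8 kcal/mol between the lowest and the highest value of the barrier in electronic energy above the minimum at the reactant end of the path at ωB97M-V/def2-TZVP//B3LYP-D3(BJ)/def2-SVP in the gas phase in the series.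

The step leads from one molecule to three, and the next quantity is the energy between its two ends. In rising order of the reaction energy in electronic energy between the minima at the two ends of the path at ωB97M-V/def2-TZVP//B3LYP-D3(BJ)/def2-SVP in the gas phase: the carbamoyl member, 51.5 kcal/mol; the formyl member, 52.7 kcal/mol; the cyano member, 53.9 kcal/mol; the hydrogen member, 55.7 kcal/mol. Does the reaction energy go along with the barrier here? Among the four members, in four of the five pairs that differ in both, the lower barrier in electronic energy above the minimum at the reactant end of the path at ωB97M-V/def2-TZVP//B3LYP-D3(BJ)/def2-SVP in the gas phase goes with the lower reaction energy between the minima at the two ends of the path, in the other one with the higher. Next come the bonds of the ring, and by bond order is meant the Wiberg bond order in the IAO basis, at B3LYP-D3(BJ)/def2-SVP.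

Where on the path does the ring stand in each member? The transition state is late in all four members. How far have the bonds come on average? The four forming and breaking bonds have made 65% of their change in bond order on average at the transition state of the hydrogen member, and the four forming and breaking bonds have made 64% of their change in bond order on average at the transition state of the formyl member. For the remaining two groups, the four forming and breaking bonds have made 64% of their change in bond order on average at the transition state of the cyano member, and the four forming and breaking bonds have made 65% of their change in bond order on average at the transition state of the carbamoyl member.

The groups differ at C1, and the bond on that atom is C1-H1. Does the kind of group show at the bond on its own carbon? C1-H1 stands at 70% of its change in bond order at the transition state of the hydrogen member. Among the three groups with a multiple bond, C1-H1 stands at 74% of its change in bond order at the transition state of the formyl member, C1-H1 stands at 72% of its change in bond order at the transition state of the cyano member, and C1-H1 stands at 72% of its change in bond order at the transition state of the carbamoyl member.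

O4 carries the other hydrogen that leaves, and the bond to ask about there is O4-H4. O4-H4 stands at 68% of its change in bond order at the transition state of the hydrogen member, and O4-H4 stands at 68% of its change in bond order at the transition state of the carbamoyl member. How do these two bonds compare in those two members? C1-H1 and O4-H4 are about equally far along at the transition state of the hydrogen member, and C1-H1 and O4-H4 are about equally far along at the transition state of the carbamoyl member. For the two remaining groups, O4-H4 stands at 65% of its change in bond order at the transition state of the cyano member, and O4-H4 stands at 64% of its change in bond order at the transition state of the formyl member.

That leaves the carbon-carbon bond between C2 and C9 and the new bond between the two hydrogens. C9-C2 stands at 61% of its change in bond order at the transition state of the carbamoyl member, and H1-H4 stands at 60% of its change in bond order. Set side by side, at the transition state of the carbamoyl member, C9-C2 and H1-H4 are about equally far along. The hydrogen member has its own values: C9-C2 stands at 65% of its change in bond order at the transition state of the hydrogen member, and H1-H4 stands at 59% of its change in bond order. C2-C9 stands at 62% of its change in bond order at the transition state of the formyl member, and H4-H1 stands at 57% of its change in bond order. C2-C9 stands at 63% of its change in bond order at the transition state of the cyano member, and H4-H1 stands at 57% of its change in bond order.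

The last question is how evenly the bonds change across the ring. The calculation finds a synchronicity of 0.96 at the transition state of the hydrogen member and a synchronicity of 0.96 at the transition state of the cyano member. The other two groups come out with a synchronicity of 0.95 at the transition state of the formyl member and a synchronicity of 0.95 at the transition state of the carbamoyl member.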